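`[N-:9]=[N+:4]=[O:3].C1CC1[CH:8]=[CH2:2]>>C1CC1[C@@H:8]1[N:9]=[N:4][O:3][CH2:2]1`

`[N-:9]=[N+:4]=[O:3].CN(C)C(=O)[CH:8]=[CH2:2]>>CN(C)C(=O)[C@@H:8]1[N:9]=[N:4][O:3][CH2:2]1`

One class holds both reactions shown: taken from left to right as drawn, either one is a 1,3-dipolar cycloaddition of nitrous oxide to an alkene.

The cyclopropyl member and the dimethylcarbamoyl member both hold the same three-atom chain of nitrous oxide on the left-hand side, with N9 at one end, N4 in the centre and O3 at the other end; N9 carries a formal negative charge and N4 a formal positive one. The partner on that side is an alkene in each member: C2 is the methylene end of the double bond C2-C8, and C8 bears the group. On the right-hand side of each member stands one neutral molecule with a five-membered ring, in the ring order C8, N9, N4, O3, C2. Two bonds are new there: O3-C2 forms and N9-C8 forms. No bond breaks: O3-N4 drops to a single bond, C2-C8 drops to a single bond, and the formal charges on N9 and N4 are gone. The one group that is changed is the substituent on C8: a cyclopropyl group, joined through a ring carbon, in the cyclopropyl member, and a dimethylcarbamoyl group, joined through its carbonyl carbon, in the dimethylcarbamoyl member. On the left-hand side it stands directly on the alkene carbon C8; on the right-hand side it stands on the same atom, now a ring carbon bonded to N9 and C2.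

Reaction energies are ranked with their signs, the more negative being the lower, and not ranked at 1.0 kcal/mol or less apart; neither the kind of energy nor the medium changes: each number is an electronic reaction energy in the gas phase; the structures of reactants and products were optimised once, at B3LYP-D3(BJ)/def2-SVP, and both levels use them; either member's reaction energy is a difference between the separate, relaxed molecules of the two sides: right-hand side less left-hand side. The reaction energies at B3LYP-D3(BJ)/def2-SVP are -6.8 kcal/mol (the cyclopropyl member) and -8.1 kcal/mol (the dimethylcarbamoyl member); the difference comes to 1.3 kcal/mol, and the lower value belongs to the dimethylcarbamoyl member. At B3LYP-D3(BJ)/def2-TZVP, -2.8 kcal/mol is computed as the reaction energy of the cyclopropyl member, -3.8 kcal/mol as that of the dimethylcarbamoyl member; the two differ by 1.0 kcal/mol: too close to call. The dimethylcarbamoyl member's reaction energy less the cyclopropyl member's equals the energy of an exchange on paper, in which the dimethylcarbamoyl member's reaction runs forwards and the cyclopropyl member's backwards. Putting B3LYP-D3(BJ)/def2-TZVP in place of B3LYP-D3(BJ)/def2-SVP shifts the cyclopropyl member's reaction energy by +4.0 kcal/mol and the dimethylcarbamoyl member's by +4.3 kcal/mol; the difference reads -1.3 kcal/mol at B3LYP-D3(BJ)/def2-SVP and -1.0 kcal/mol at B3LYP-D3(BJ)/def2-TZVP and so changes by 0.3 kcal/mol. The count for this class covers 107 pairs built from 124 reactions: the median sizes are 4.0 kcal/mol for the shift of a reaction energy and 0.4 kcal/mol for the change of a difference; in eight pairs out of ten the change stays at 0.9 kcal/mol or less; a lower member is named at B3LYP-D3(BJ)/def2-SVP in 78 pairs; at B3LYP-D3(BJ)/def2-TZVP that member stays lower in 67, gives way in none, and the call is too close in 11; that count includes this pair. Looking ahead to the next pair of this class, estimate the difference at B3LYP-D3(BJ)/def2-TZVP by the one at B3LYP-D3(BJ)/def2-SVP; eight times out of ten the two lie within 0.9 kcal/mol; in 67 of the 78 ranked pairs the lower member stays the same; for a single reaction energy the median shift is 4.0 kcal/mol, two times the difference's 0.4 kcal/mol or more; the accuracy of either level is not what these counts test. Held against that rule, this pair's difference changes by 0.3 kcal/mol, within the rule's 0.9 kcal/mol; the ranking that can be given at B3LYP-D3(BJ)/def2-SVP, with the dimethylcarbamoyl member lower, is too close to call at B3LYP-D3(BJ)/def2-TZVP.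

How often such an estimate holds was counted on some computed cases of the class; for further cases it may hold less often.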